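The exam question asks how the bonds change along the path of `Fc1ccccc1[CH2:3][C:2](=[O:6])[N-:8][Cl:4]>>Fc1ccccc1[CH2:3][N:8]=[C:2]=[O:6].[Cl-:4]`.

One bond has to be made and two have to be broken: C3-N8 forms, C3-C2 breaks and N8-Cl4 breaks. C2-N8 is drawn single on the left and double on the right. The reactant is an anion. Its formal negative charge stands on N8, which carries Cl4 and is joined to the carbonyl carbon C2. C2 holds O6 by a double bond and also carries the methylene carbon C3. C3 in turn bears a six-membered carbon ring with a fluorine on the ring carbon next to the point of attachment. On the right, C3 is bonded to N8, C2 stands between N8 and O6 with a double bond to each, and the chlorine has gone off as the chloride ion. So C3 exchanges C2 for N8 as its partner, and N8 exchanges Cl4 for C3. The ring and its fluorine stay as drawn on both sides.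

The step drawn here, read from left to right, is a Hofmann rearrangement of an N-haloamide anion to an isocyanate and a halide ion.

Two conventions apply to what comes next. Bond orders are Wiberg bond orders in the IAO basis and charges are IAO charges. Energies are given in electronic energy at B3LYP-D3(BJ)/ma-def2-SVP (with p functions on hydrogen) in a conductor-like polarizable continuum model of water, unless something else is named, and a barrier is counted from the minimum at the reactant end of the path; the geometries were optimised in that medium too.

The atoms to look at are C3, C2, N8 and Cl4. In the calculation, at 2% of the stretch of the path in which the bonds change the electronic energy at B3LYP-D3(BJ)/ma-def2-SVP (with p functions on hydrogen) in a conductor-like polarizable continuum model of water is 4.8 kcal/mol above the minimum at the reactant end of the path, with C3-N8 at 2.32 Å (bond order 0.04), C3-C2 at 1.58 Å (0.87), N8-Cl4 at 2.00 Å (0.82).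

Where does the transition state lie? The transition state lies at 37% of the stretch of the path in which the bonds change. The climb to this saddle point is a barrier of 14.8 kcal/mol in electronic energy above the minimum at the reactant end of the path at B3LYP-D3(BJ)/ma-def2-SVP (with p functions on hydrogen) in a conductor-like polarizable continuum model of water. Right beside it stands a barrier of 22.4 kcal/mol in electronic energy above the minimum at the reactant end of the path at ωB97M-V/def2-TZVP//B3LYP-D3(BJ)/ma-def2-SVP (with p functions on hydrogen) in a conductor-like polarizable continuum model of water.

How far have the three bonds come there? The three forming and breaking bonds have made 44% of their change in bond order at the transition state, on average: by that measure (under 40% early, over 60% late) it is central; where it lies on the way, in per cent of the stretch, is another measure.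

Do the bonds change together or one after the other? Along the path C3-N8 lags behind N8-Cl4. At the transition state itself, at the transition state, N8-Cl4 is further along than C3-N8. Read by the midpoints of these two bonds, N8-Cl4 reaches half of its change at 30% of the stretch of the path in which the bonds change, and C3-N8 reaches half of its change at 57% of that stretch. Along the path the bonds change in one stage.

Turning again to C3, N8 and Cl4, at 50% of the stretch of the path in which the bonds change the electronic energy at B3LYP-D3(BJ)/ma-def2-SVP (with p functions on hydrogen) in a conductor-like polarizable continuum model of water is 11.6 kcal/mol above the minimum at the reactant end of the path, with C3-N8 at 2.03 Å (bond order 0.40), C3-C2 at 1.89 Å (0.35), N8-Cl4 at 2.58 Å (0.12). At 50% of that stretch the path is not yet at its end: the energy there lies 54.4 kcal/mol above the minimum at the product end of the path. Over the whole step the calculation gives a reaction energy of -42.8 kcal/mol in electronic energy between the minima at the two ends of the path at B3LYP-D3(BJ)/ma-def2-SVP (with p functions on hydrogen) in a conductor-like polarizable continuum model of water. B3LYP-D3(BJ)/ma-def2-SVP puts this step's reaction energy too low: on the same geometries ωB97M-V/def2-TZVP gives -35.8 kcal/mol.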